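For the step `c1c(ccc(OCc2c([c:3]([O-:2])c(C(=O)C)cc2)C)c1)-c1n[nH]nn1.[Br:7][CH2:4]C=C>>c1cc(ccc1-c1nn[nH]n1)OCc1c(C)[c:3](c(C(C)=O)cc1)[O:2][CH2:4]C=C.[Br-:7]`, what does "the barrier" mean, and which numbers stand under that name?

O2-C4 has to form and C4-Br7 has to break. In the reactants O2 carries the negative charge and is bonded to C3 of the ring, while C4 is the methylene carbon of the allyl bromide, bonded to Br7. In the products O2 is bonded to both C3 and C4, and Br7 stands alone as the bromide anion. In kind, the step is a displacement of halide from an alkyl halide by an aryloxide.

Two questions are open. How high is the saddle point between these two sides, in which kind of energy? And from which zero does that height run?

Throughout this answer, counting starts at the separated molecules, with gas-phase electronic energy, where nothing else is named. Both energies and geometries come from a neural network potential named OrbMol v2. This step carries a 4.4 kcal/mol barrier above the isolated molecules, in electronic energy. The barrier is that of a single initial conformer.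

What becomes of this number when the bare electronic energy gives way to free energy? Low modes after Grimme means that the entropy of each vibration lies between that of a harmonic oscillator and that of a free rotor, the softer vibrations standing closer to the rotor, while zero-point energy and enthalpy stay harmonic. In free energy (low modes after Grimme, 1 atm and 298 K), the barrier from the isolated molecules lies 13.9 kcal/mol above its value in electronic energy. The step then stands at an 18.3 kcal/mol barrier above the separate molecules, in free energy.

From where is the barrier counted? Two partners offer two zeros: the molecules apart, or the pair in contact. The electronic barrier is 12.9 kcal/mol higher from the partners' complex than from the separated molecules. On the second zero the step has a 17.3 kcal/mol barrier above the partners' complex, in electronic energy. In free energy the same zero gives a 17.3 kcal/mol barrier above the complex of the two partners, in free energy. The potential imitates ωB97M-V/def2-TZVPD.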